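`Fc1ccc([C:6]#[N+:7][CH2-:1])cc1.COC(=O)C[C:9]#[CH:3]>>COC(=O)C[C:9]1=[CH:3][C:6](c2ccc(F)cc2)=[N:7][CH2:1]1`

`[CH:6]#[N+:7][CH2-:1].COC(=O)C[C:9]#[CH:3]>>COC(=O)C[C:9]1=[CH:3][CH:6]=[N:7][CH2:1]1`

The two reactions drawn here belong to one class: read from left to right, each is a 1,3-dipolar cycloaddition of a nitrile ylide to an alkyne.

What stays the same in both reactions is the alkyne: a methyl ester whose carbonyl carbon is joined through a methylene link to C9, with C9 triply bonded to the terminal carbon C3, which carries one hydrogen. The other molecule in each reaction is the nitrile ylide, a chain of three heavy atoms: C6 triply bonded to N7, and N7 singly bonded to the methylene carbon C1. As drawn, N7 bears the positive formal charge and C1 the negative one. In both members two bonds form, C6-C3 and C1-C9, each joining one end of the ylide chain to one end of the alkyne. C3-C9, a triple bond in the alkyne, stands as a double bond in the product, and the triple bond at N7 also stands as a double bond there; no bond is drawn as breaking. The one group that changes sits on C6, an atom of a forming bond: the 4-fluorophenyl member has a benzene ring there, with fluorine on the ring position opposite C6, and the hydrogen member has a single hydrogen. Each product is a five-membered ring of four carbons and one nitrogen. Around that ring, C9 carries the ester side chain, C1 remains a methylene, and C6 keeps the group of its member.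

One set of geometries, from the gas phase, serves both media; which barrier is the lower is said only for gaps over 1.0 kcal/mol; for either member a barrier is the height above the separated molecules; the barriers are given in electronic energy, all of them at B3LYP-D3(BJ)/def2-SVP.

In the gas phase the barrier is 4.8 kcal/mol for the 4-fluorophenyl member and 5.7 kcal/mol for the hydrogen member: the two lie 0.9 kcal/mol apart, too close to call.

The 4-fluorophenyl member comes to a barrier of 6.5 kcal/mol in a conductor-like polarizable continuum model of toluene, the hydrogen member to one of 7.9 kcal/mol: the two lie 1.4 kcal/mol apart, and the 4-fluorophenyl member has the lower barrier.

From the gas phase to the conductor-like model of toluene the 4-fluorophenyl member's barrier moves by +1.7 kcal/mol and the hydrogen member's by +2.2 kcal/mol: the gap (the hydrogen member's barrier less the 4-fluorophenyl member's) goes from +0.9 kcal/mol to +1.4 kcal/mol and so moves by 0.5 kcal/mol.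

Over 242 counted pairs, made of 245 reactions of this class, the median size of a barrier's move is 1.0 kcal/mol, that of a gap's move 0.2 kcal/mol; 0.5 kcal/mol or less is the move of eight gaps in ten; where the gap is called in the gas phase, in 167 pairs, the order holds in the conductor-like model of toluene in 159, turns in none and is too close to call in 8; this pair is one of those counted.

With a further pair of the class in view, the gap in the conductor-like model of toluene is usually found within 0.5 kcal/mol of the gap in the gas phase; a barrier by itself moves by 1.0 kcal/mol in the median, at least twice as far as a gap (0.2 kcal/mol); these numbers are on the change of medium alone, not on how true the continuum model is.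

With 0.5 kcal/mol, the move of this pair's gap lies within the allowance of 0.5 kcal/mol; the order of the two is too close to call in the gas phase and called in the conductor-like model of toluene, with the 4-fluorophenyl member the lower.

How often such an estimate holds was counted on some computed cases of the class; for further cases it may hold less often.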